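What sits on the reacting atoms in `COC[N:1]=[C:8]=[N:5]C.C[C:2](=[O:10])[OH:9]>>COC/[N:1]=[C:8](/[NH:5]C)[O:10][C:2](C)=[O:9]`? On the left, N1 carries a methoxymethyl group, N5 carries a methyl group, and C2 of the acid carries a methyl group too. The step drawn here, read from left to right, is an addition of a carboxylic acid to a carbodiimide over a ring of six, giving the O-acylisourea.

How many molecules do you count on each side? On the left you have two: the carbodiimide `C[N:5]=[C:8]=[N:1]COC`, with C8 as the carbon between N1 and N5, and acetic acid `C[C:2](=[O:10])[OH:9]`, with H9 on its hydroxyl oxygen O9 and with O10 as its carbonyl oxygen. On the right you have one, the O-acylisourea `CN/C(=N/COC)OC(C)=O`.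

Which bonds are new on the product side? N5-H9 forms, and C8-O10 forms. Which bond is gone? O9-H9 breaks. And what becomes of the double bonds you drew on the left? N5-C8 drops to a single bond, O10-C2 drops to a single bond, and C2-O9 rises to a double bond.

What do you find at the reacting atoms on the right? N5 bears a hydrogen beside its methyl group. The two oxygens of the acid have traded roles: O10 is the bridge between C2 and C8, and O9 is the carbonyl oxygen of the acetyl group.

Energies, geometries and harmonic frequencies alike come from B3LYP-D3(BJ)/def2-SVP, gas phase; the two reaction energies told here are taken between the separate, relaxed molecules of the two sides, as the product side's energy less the reactant side's; in this class two molecules become one. This step's reaction energy is -22.6 kcal/mol in electronic energy and -19.8 kcal/mol with zero-point energy: a correction of +2.8 kcal/mol. Joining two molecules into one turns part of their free motion into vibrations; each vibration holds zero-point energy even at absolute zero, and the product side carries more of that energy. For the 22,029 computed steps of whatever class in which two molecules become one, the largest with 28 non-hydrogen atoms, the corrections centre on a median of +4.5 kcal/mol, with four in five between +3.4 kcal/mol and +5.6 kcal/mol; a step of an unknown class can go by this: add 4.5 kcal/mol to its electronic reaction energy, give or take 1.1 kcal/mol. That count is mostly of cycloadditions, though, and a whole class of any kind can lie outside its margin. Set apart as this class, 49 counted steps show a median correction of +2.6 kcal/mol, with +2.4 kcal/mol to +2.9 kcal/mol for four in five; this step's own correction lies inside that range. With the class known, add 2.6 kcal/mol to a further step's electronic reaction energy to get the one with zero-point energy, with a margin of 0.3 kcal/mol, that range's farthest reach from its median; a margin here is on the correction alone, not on the reaction energy's own accuracy. This step by the coarser rule: -18.1 kcal/mol, against -19.8 kcal/mol from the calculation, a gap of 1.7 kcal/mol, outside that rule's margin of 1.1 kcal/mol. The class's rule yields -22.6 kcal/mol plus 2.6 kcal/mol, that is -20.0 kcal/mol, and leaves 0.2 kcal/mol to the computed -19.8 kcal/mol: inside the class's margin of 0.3 kcal/mol; here the class's rule comes nearer.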